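What could the forecaster see? It had the drawn step, the bond marked as forming and the setting of the calculation; it had no energy and no length from that calculation. The step as drawn is `C1(c2[c:9]([cH:4][c:5](cc2O)OC(=O)c2cc(O)c(c(O)c2)O)O[C@H](c2ccc(O)c(c2)O)[C@H]1O)=O.[CH3:8]>>c1c(cc(c(c1O)O)O)C(=O)O[C:5]1=CC(O)=C2[C:9]([C@H:4]1[CH3:8])O[C@H](c1ccc(c(c1)O)O)[C@H](C2=O)O`. What happens here is an addition of a small carbon radical to a carbon of a six-membered aromatic ring.

In the substrate, C4 carries a hydrogen and stands between C5, which bears the ester oxygen, and C9, which bears the ring oxygen. The methyl carbon is C8. C4-C8 forms, while C9-C4 and C5-C4 each drop to a single bond in the product as drawn. Two things have to be known: how high the barrier is, and how long the forming bond is at the saddle point.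

The forecaster reasoned from the addition of a methyl radical to plain benzene. It expected the loss of the ring's aromatic character to be the main cost here too. The forecaster pictured the unpaired electron spread over C5, C9 and the hydroxyl-bearing carbon opposite C4. It expected the oxygen lone pairs at those positions to give a small stabilisation. It reasoned that the ketone should make the ring a somewhat better partner for the methyl radical. Weak attraction between the large substrate and the radical might also help. The forecaster concluded that these effects should bring the barrier a little under the benzene value. For the length, it expected a fairly early transition state. That should mean a long forming bond.

Counting starts at the isolated molecules, with gas-phase electronic energy. A neural network potential named OrbMol v2 provided both energies and geometries.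

How high, then, is the barrier? The addition faces a 7.6 kcal/mol barrier. The blind forecast of 8.0 kcal/mol for the barrier turned out 0.4 kcal/mol too high. The path started from one starting conformer.

How do the two sides compare in energy? This step carries a reaction energy of -18.4 kcal/mol between the isolated, relaxed molecules of both sides.

What of the two ring bonds at C4? The ring shows a C9-C4 length of 1.38 Å at the path's start and a C5-C4 distance of 1.39 Å at the reactant end. Then come a C9-C4 distance of 1.40 Å in the transition state and a C5-C4 distance of 1.41 Å in the transition state. The other side of the step has C9-C4 measuring 1.50 Å at the end of the path and a C5-C4 distance of 1.50 Å at the path's end.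

How far apart do the two reacting carbons stand? The finished bond shows C4-C8 of length 1.54 Å at the end of the path. The calculation then gives C4-C8 measuring 2.19 Å at the saddle point. The forecast of 2.29 Å for C4-C8 came out 0.10 Å too long. The potential was built to copy ωB97M-V in def2-TZVPD. To agree with DFT on steps of this kind, the energy of the separated reactants was raised by four tenths of a kcal/mol.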